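I start with what is drawn. The diene `[CH2:9]=[CH:7][CH:6]=[CH2:5]` carries only hydrogens on its four carbons, with C9 and C5 as its methylene ends. The partner `C[N:1]=[O:3]` has a methyl group on N1 and nothing but N1 on O3. The product `C[N:1]1[CH2:9][CH:7]=[CH:6][CH2:5][O:3]1` is a six-membered ring. C9-N1 forms and C5-O3 forms. C7-C6 rises to a double bond. C9-C7 drops to a single bond, C6-C5 drops to a single bond, and N1-O3 drops to a single bond.

How high is the climb? The forecaster reasoned that the nitrogen-oxygen double bond is weak and polarised. It reasoned that the diene should attack such a partner readily. With nothing in the way at the reacting atoms, the barrier was expected to be small. For the reaction energy, the forecaster argued that two pi bonds would be traded for two sigma bonds. It thought that lost conjugation and the new ring would take back only a small part of the gain.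

Now I need a convention: barriers are counted from the separated molecules; unless something else is named they are given in electronic energy, in the gas phase, at ωB97M-V/def2-TZVP//B3LYP-D3(BJ)/def2-SVP. This step's numbers are for its exo transition state, which lies above the endo one. For the saddle point the calculation finds a barrier of 21.9 kcal/mol in electronic energy above the separated molecules at ωB97M-V/def2-TZVP//B3LYP-D3(BJ)/def2-SVP in the gas phase. On the height, the blind forecast of 12.0 kcal/mol for the barrier in electronic energy above the separated molecules at ωB97M-V/def2-TZVP//B3LYP-D3(BJ)/def2-SVP in the gas phase came out 9.9 kcal/mol too low. The ring closure itself comes with a -35.2 kcal/mol reaction energy in electronic energy between the separate, relaxed molecules of the two sides at ωB97M-V/def2-TZVP//B3LYP-D3(BJ)/def2-SVP in the gas phase. The blind forecast of -38.0 kcal/mol for the reaction energy in electronic energy between the separate, relaxed molecules of the two sides at ωB97M-V/def2-TZVP//B3LYP-D3(BJ)/def2-SVP in the gas phase came out 2.8 kcal/mol too low.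

One saddle point, several correct numbers. I go through the kinds of energy. With the vibrational ground level counted in, I get a barrier of 24.2 kcal/mol in electronic energy with zero-point energy above the separated molecules at ωB97M-V/def2-TZVP//B3LYP-D3(BJ)/def2-SVP in the gas phase. The enthalpy of activation is the enthalpy of the saddle point minus the enthalpy of the starting point, each with its vibrational and thermal terms counted in. Here it is a barrier of 23.0 kcal/mol in enthalpy above the separated molecules at ωB97M-V/def2-TZVP//B3LYP-D3(BJ)/def2-SVP in the gas phase. Next comes a barrier of 36.5 kcal/mol in free energy (harmonic, 1 atm) above the separated molecules at ωB97M-V/def2-TZVP//B3LYP-D3(BJ)/def2-SVP in the gas phase. With the low modes treated differently, the result is a barrier of 36.5 kcal/mol in free energy (low modes after Grimme, 1 atm) above the separated molecules at ωB97M-V/def2-TZVP//B3LYP-D3(BJ)/def2-SVP in the gas phase. Changing the standard state leaves a barrier of 34.6 kcal/mol in free energy (harmonic, 1 M) above the separated molecules at ωB97M-V/def2-TZVP//B3LYP-D3(BJ)/def2-SVP in the gas phase.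

Now the other starting point. From the complex the computed value is a barrier of 21.9 kcal/mol in electronic energy above the complex of the two partners at ωB97M-V/def2-TZVP//B3LYP-D3(BJ)/def2-SVP in the gas phase. In free energy from that same zero I find a barrier of 28.6 kcal/mol in free energy (harmonic, 1 M) above the complex of the two partners at ωB97M-V/def2-TZVP//B3LYP-D3(BJ)/def2-SVP in the gas phase. As for the two zeros, the barrier in electronic energy at B3LYP-D3(BJ)/def2-SVP in the gas phase counted from the complex of the two partners and that counted from the separated molecules lie 0.8 kcal/mol apart, which counts as about the same. One caution: in a basis of this size each partner borrows the other's basis functions once the two are close, which lowers the complex and the transition state by a few kcal/mol against the separated molecules (basis-set superposition).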